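The reaction, as drawn, is this: `[C@H](n1ncnc1)(c1ccc(C#N)cc1)Cc1[cH:1][cH:6][c:9](OS(=O)(=O)N)cc1.[CH3:8]>>N#Cc1ccc(cc1)[C@@H](CC1C=C[C:9](OS(=O)(N)=O)[C@H:6]([CH:1]=1)[CH3:8])n1ncnc1`. The forecaster's first thought was that addition would cost the ring its stabilization and that the new carbon-carbon sigma bond should more than repay that cost. The forecaster reasoned that the transition state should therefore come early.

What would the character of the partners add to that? The forecaster judged the methyl radical to be nearly neutral in polarity, perhaps slightly nucleophilic. It argued that the sulfamate oxygen should lend some stabilization to the spin developing on C9, so attack beside that oxygen should be slightly easier than on plain benzene. It expected the alkyl chain to add a small stabilization. It reasoned that the large substrate should also attract the incoming methyl by dispersion.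

And what of the kind of energy asked for? The forecaster argued that an electronic barrier should lie somewhat below the enthalpic values of such additions. It concluded that the forming C6-C8 bond should stay long at the saddle point.

Each of these claims needs a number, and each number needs a source.

The change drawn is an attack of a small carbon radical on a ring carbon of a six-membered aromatic ring.

The origin of both geometries and energies is a neural network potential named OrbMol v2. For all that comes next, the scale is gas-phase electronic energy, from the isolated molecules.

What does the drawing fix with no calculation at all? C8 of the methyl radical and C6 of the ring form a new bond. In the substrate C6 carries a hydrogen and has two ring neighbours, C1 and C9, and C9 bears the sulfamate oxygen. In the product C6 carries the methyl group as well, C6-C9 and C1-C6 are drawn as single bonds, and C9 is the radical carbon.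

What has to be paid to reach the transition state? The substrate and the methyl radical face a barrier of 8.0 kcal/mol. The blind guess of 7.0 kcal/mol for the barrier lies 1.0 kcal/mol under the calculated value. One starting conformer underlies the barrier.

What is the energy balance of the whole step? It comes with a reaction energy of -17.7 kcal/mol between the isolated, relaxed molecules of the two sides.

What does the ring do around C6? Its two ring bonds there have to be compared across the three structures. The calculation finds C6-C9 of length 1.38 Å at the reactant end of the path, beside C1-C6 measuring 1.39 Å in the path's first minimum. Next stand C6-C9 measuring 1.41 Å at the saddle and C1-C6 measuring 1.41 Å at the saddle. Then come C6-C9 measuring 1.49 Å at the product end and C1-C6 measuring 1.50 Å at the product end of the path.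

And the new bond itself? The optimised structures show C6-C8 at 1.54 Å at the path's product end and C6-C8 measuring 2.18 Å in the transition structure. The guess of 2.27 Å for C6-C8 is 0.09 Å longer than the calculated value. The potential approximates ωB97M-V in def2-TZVPD. A correction fitted to DFT on steps of this kind raised the energy of the separated reactants by four tenths of a kcal/mol.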